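The two reactants are `O=c1o[cH:5][cH:7][cH:3][cH:8]1` and `C[C:9](C)=[CH:1]C#N`. In the six-membered lactone ring, C8 is bonded to the carbonyl carbon and C5 to the ring oxygen, while C3 and C7 lie between them and carry only hydrogen. In the alkene, C9 bears two methyl groups and C1 bears the cyano group and one hydrogen. The product `C[C:9]1(C)[C@H:8]2C(=O)O[C@H:5]([CH:7]=[CH:3]2)[C@@H:1]1C#N` shows what has to happen. C8-C9 forms and C5-C1 forms, so that a new six-membered carbon ring closes, bridged by the lactone unit. Within it, C8-C3 drops to a single bond, C7-C5 drops to a single bond, C9-C1 drops to a single bond, and C3-C7 rises to a double bond. The dimethyl-substituted carbon thus ends up beside the carbonyl-bearing bridgehead, and the cyano-bearing carbon beside the oxygen-bearing one.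

How high is the barrier to this step, and how does the answer move when the saddle point and the minima on both sides are kept as optimised and only the description of the energy is exchanged? To fix the convention: what follows is electronic energy at B3LYP-D3(BJ)/def2-SVP in the gas phase wherever nothing else is named, with each barrier counted from the separated molecules. At the geometry's own level the calculation gives an 18.7 kcal/mol barrier in electronic energy above the separated molecules at B3LYP-D3(BJ)/def2-SVP in the gas phase. The accompanying thermochemistry comes out as a reaction energy of -17.3 kcal/mol in electronic energy between the separate, relaxed molecules of the two sides at B3LYP-D3(BJ)/def2-SVP in the gas phase.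

The remaining levels are single points on these geometries, taken here by functional and then by basis set. With the same functional and its correction kept but the other double-zeta basis, going from B3LYP-D3(BJ)/def2-SVP to B3LYP-D3(BJ)/6-31G(d)//B3LYP-D3(BJ)/def2-SVP, in electronic energy in the gas phase, moves the barrier, counted from the separated molecules, by 0.0 kcal/mol, which counts as about the same. The calculation there gives a reaction energy of -17.3 kcal/mol in electronic energy between the separate, relaxed molecules of the two sides at B3LYP-D3(BJ)/6-31G(d)//B3LYP-D3(BJ)/def2-SVP in the gas phase.

With the correction term left out in that basis, going from B3LYP-D3(BJ)/def2-SVP to B3LYP/6-31G(d)//B3LYP-D3(BJ)/def2-SVP, in electronic energy in the gas phase, raises the barrier, counted from the separated molecules, by 12.9 kcal/mol. For the balance of the two sides the calculation then gives a reaction energy of -5.7 kcal/mol in electronic energy between the separate, relaxed molecules of the two sides at B3LYP/6-31G(d)//B3LYP-D3(BJ)/def2-SVP in the gas phase.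

What does the triple-zeta basis give? Here going from B3LYP-D3(BJ)/def2-SVP to B3LYP-D3(BJ)/def2-TZVP//B3LYP-D3(BJ)/def2-SVP, in electronic energy in the gas phase, raises the barrier, counted from the separated molecules, by 4.4 kcal/mol, and the calculation returns a reaction energy of -10.9 kcal/mol in electronic energy between the separate, relaxed molecules of the two sides at B3LYP-D3(BJ)/def2-TZVP//B3LYP-D3(BJ)/def2-SVP in the gas phase.

The last change is one of functional, where going from B3LYP-D3(BJ)/def2-SVP to ωB97M-V/def2-SVP//B3LYP-D3(BJ)/def2-SVP, in electronic energy in the gas phase, moves the barrier, counted from the separated molecules, by 0.4 kcal/mol, which counts as about the same. The calculation gives with it a reaction energy of -29.4 kcal/mol in electronic energy between the separate, relaxed molecules of the two sides at ωB97M-V/def2-SVP//B3LYP-D3(BJ)/def2-SVP in the gas phase.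

Set side by side for this one saddle point, on the geometries optimised at B3LYP-D3(BJ)/def2-SVP, the saddle point's and those of the minima on both sides, the barrier in electronic energy above the separated molecules in the gas phase comes to 31.6 kcal/mol at B3LYP/6-31G(d), 18.7 kcal/mol at B3LYP-D3(BJ)/6-31G(d), 23.1 kcal/mol at B3LYP-D3(BJ)/def2-TZVP, 19.1 kcal/mol at ωB97M-V/def2-SVP and 18.7 kcal/mol at B3LYP-D3(BJ)/def2-SVP. Outside that comparison, ωB97M-V/def2-TZVP, which benchmarks usually find more accurate, gives this step a barrier of 22.5 kcal/mol and a reaction energy of -24.2 kcal/mol on the same geometries.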